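In `C[C:9](C)=[C:5]=O`, C9 carries two methyl groups and is double-bonded to C5, which bears the oxygen. In `O=[C:7]=[CH:8]C(F)(F)F`, C8 carries one hydrogen and the trifluoromethyl group and is double-bonded to C7, which bears the other oxygen. The product as drawn is `C[C:9]1(C)[C:5](=O)[C@@H:8](C(F)(F)F)[C:7]1=O`.

Comparing the two sides settles which bonds change. Two bonds form, C9-C7 and C5-C8, while C9-C5 and C8-C7 each drop to a single bond. The product holds a four-membered ring. The step drawn here, read from left to right, is a [2+2] cycloaddition of two ketenes to a cyclobutane-1,3-dione.

How high is the saddle point on the way to this ring, and does one number say it? Throughout, the level is ωB97M-V/def2-TZVP//B3LYP-D3(BJ)/def2-SVP in the gas phase and the energies are given in electronic energy, unless something else is named; a barrier is counted from the separated molecules. On that footing the step has an 11.9 kcal/mol barrier in electronic energy above the separated molecules at ωB97M-V/def2-TZVP//B3LYP-D3(BJ)/def2-SVP in the gas phase.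

What happens to that figure once the vibrations enter? With zero-point energy counted, the same saddle point stands at a 13.4 kcal/mol barrier in electronic energy with zero-point energy above the separated molecules at ωB97M-V/def2-TZVP//B3LYP-D3(BJ)/def2-SVP in the gas phase. Going from electronic energy to electronic energy with zero-point energy at B3LYP-D3(BJ)/def2-SVP in the gas phase raises the barrier, counted from the separated molecules, by 1.5 kcal/mol.

And in enthalpy? Here the calculation arrives at a 12.7 kcal/mol barrier in enthalpy above the separated molecules at ωB97M-V/def2-TZVP//B3LYP-D3(BJ)/def2-SVP in the gas phase.

What does free energy make of the step? The harmonic treatment yields a 26.1 kcal/mol barrier in free energy (harmonic, 1 atm) above the separated molecules at ωB97M-V/def2-TZVP//B3LYP-D3(BJ)/def2-SVP in the gas phase. Going from electronic energy to free energy (harmonic, 1 atm) at B3LYP-D3(BJ)/def2-SVP in the gas phase raises the barrier, counted from the separated molecules, by 14.1 kcal/mol.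

How are the soft vibrations handled? The treatment of low modes after Grimme places the entropy of each vibration between that of a harmonic oscillator and that of a free rotor, with softer vibrations standing closer to the rotor, while zero-point energy and enthalpy stay harmonic. Treated in this way, the step has a 26.6 kcal/mol barrier in free energy (low modes after Grimme, 1 atm) above the separated molecules at ωB97M-V/def2-TZVP//B3LYP-D3(BJ)/def2-SVP in the gas phase.

What does the standard state do to these free energies? For the harmonic treatment the calculation arrives at a 24.2 kcal/mol barrier in free energy (harmonic, 1 M) above the separated molecules at ωB97M-V/def2-TZVP//B3LYP-D3(BJ)/def2-SVP in the gas phase. For the low modes after Grimme the step has a 24.7 kcal/mol barrier in free energy (low modes after Grimme, 1 M) above the separated molecules at ωB97M-V/def2-TZVP//B3LYP-D3(BJ)/def2-SVP in the gas phase.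

One question remains: what do other levels make of the same geometries? With the saddle point and the minima on both sides kept as optimised at B3LYP-D3(BJ)/def2-SVP, the barrier in electronic energy above the separated molecules in the gas phase comes to 9.1 kcal/mol at B3LYP-D3(BJ)/def2-SVP, 11.1 kcal/mol at M06-2X/6-311+G(d,p), 13.4 kcal/mol at M06-2X/def2-TZVP, 6.0 kcal/mol at PBE0-D3(BJ)/def2-SVP and 11.9 kcal/mol at ωB97M-V/def2-TZVP.

How does each compare with the level of the geometry itself? Taking the levels in turn, in electronic energy in the gas phase, the change from B3LYP-D3(BJ)/def2-SVP to M06-2X/6-311+G(d,p)//B3LYP-D3(BJ)/def2-SVP raises the barrier, counted from the separated molecules, by 2.0 kcal/mol. Next, in electronic energy in the gas phase, the change from B3LYP-D3(BJ)/def2-SVP to M06-2X/def2-TZVP//B3LYP-D3(BJ)/def2-SVP raises the barrier, counted from the separated molecules, by 4.3 kcal/mol. Finally, in electronic energy in the gas phase, the change from B3LYP-D3(BJ)/def2-SVP to PBE0-D3(BJ)/def2-SVP//B3LYP-D3(BJ)/def2-SVP lowers the barrier, counted from the separated molecules, by 3.1 kcal/mol.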